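The drawn step is `c1ccc2nc(-c3ccc(c(OC)c3)OC)cc(C(=O)N[c:2]3[cH:6][c:4](ccc3)F)c2c1.F[C:9](F)F>>c1c2c(ccc1)c(C(=O)N[C:2]1[C@H:6]([C:9](F)(F)F)[C:4](=CC=C1)F)cc(-c1cc(c(cc1)OC)OC)n2`. On seeing the structures, the forecaster thought of a strongly electrophilic radical attacking an aromatic ring. The step is an attack of a small carbon radical at a carbon of a six-membered aromatic ring. C6 carries one hydrogen and stands between C2, which bears the amide nitrogen, and C4, which bears fluorine. In the drawn product C6-C9 is a new bond, C6 is tetrahedral and C2 carries the radical.

The forecaster reasoned that the unpaired electron would spread over the remaining ring carbons, including C2 and C4. The forecaster judged the new carbon-carbon bond strong enough for a clearly exothermic step. The transition state should then come early and C9 should stand at a long distance from C6. The amide nitrogen on C2 was expected to donate electron density into the ring. The forecaster assumed that this density at the ortho carbon C6 would suit the electrophilic radical. Spin on C2 should also be stabilised by that nitrogen. The fluorine on C4 was expected to withdraw through the sigma framework and to donate through its lone pairs. The forecaster judged its net effect on the barrier to be small and perhaps slightly unfavourable. The forecaster assumed a small barrier for addition of this radical to plain benzene. The donating amide should lower that barrier a little, and the fluorine should give some of that back. Dispersion attraction with the large substrate should lower the transition state further. The forecaster inferred one value for the barrier and one for C6-C9 in the transition structure from these points.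

For the energetics, barriers count from the separate molecules, in gas-phase electronic energy. A neural network potential named OrbMol v2 gave the geometries and energies. The step carries a -22.3 kcal/mol reaction energy, between the isolated, relaxed molecules of the two sides. The climb comes out as a 2.3 kcal/mol barrier. The blind guess of 3.0 kcal/mol for the barrier lies 0.7 kcal/mol over the calculated value. The path was traced from a single starting conformer.

The geometry comes next, beginning with the two ring bonds at the attacked carbon. The substrate has C2-C6 measuring 1.39 Å at the reactant end and C4-C6 measuring 1.38 Å at the reactant end. Next stand C2-C6 measuring 1.42 Å at the transition state and C4-C6 measuring 1.41 Å at the saddle. The same two bonds then show a C2-C6 separation of 1.51 Å at the product end of the path and C4-C6 measuring 1.50 Å at the product end. The new bond appears with C6-C9 of length 1.54 Å at the path's product end. Against that stands C6-C9 measuring 2.18 Å in the transition structure. The guess of 2.35 Å for C6-C9 is 0.17 Å longer than the calculated value. The potential aims to copy ωB97M-V in def2-TZVPD. To match DFT on like steps, the energy of the separated reactants was raised by four tenths of a kcal/mol.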